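`C[C:3]([O:5][C@H:8](c1ccoc1)[CH:1]=[CH2:2])=[CH2:9]`

I start with the bonds. C9-C2 forms. O5-C8 breaks. That is one new bond and one lost bond, and the other four go along: C3-O5 rises to a double bond, C8-C1 rises to a double bond, C9-C3 drops to a single bond, C1-C2 drops to a single bond. I write the step out as `C[C:3]([O:5][C@H:8](c1ccoc1)[CH:1]=[CH2:2])=[CH2:9]>>C[C:3](=[O:5])[CH2:9][CH2:2]/[CH:1]=[CH:8]/c1ccoc1`.

I read the reactant `C[C:3]([O:5][C@H:8](c1ccoc1)[CH:1]=[CH2:2])=[CH2:9]` next. O5 links C3 and C8. C3 carries a methyl group and the methylene end C9. C8 carries the furan ring and the vinyl group made of C1 and C2. The chain runs C9, C3, O5, C8, C1, C2. The two ends of this chain are the atoms that join. At the saddle point the reacting atoms form a ring of six atoms, and the shape is a chair. The product `C[C:3](=[O:5])[CH2:9][CH2:2]/[CH:1]=[CH:8]/c1ccoc1` is a ketone with an alkene next to the furan ring.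

The saddle point and the minima on both sides were optimised at B3LYP-D3(BJ)/def2-SVP in the gas phase. Every other level is a single point on those geometries. How high is the barrier? How much does the number depend on the level that is named with it? I need a convention before any energy: barriers are counted from the reactant at its lowest located minimum; unless something else is named they are given in electronic energy, in the gas phase, at B3LYP-D3(BJ)/def2-SVP.

I take the shifts one level at a time, and I begin with the two levels that share the name of the geometry's own. In electronic energy in the gas phase, the change from B3LYP-D3(BJ)/def2-SVP to B3LYP/6-31G(d)//B3LYP-D3(BJ)/def2-SVP moves the barrier, counted from the reactant at its lowest located minimum, by 0.5 kcal/mol, which counts as about the same. With the dispersion term kept in the name, in electronic energy in the gas phase, the change from B3LYP-D3(BJ)/def2-SVP to B3LYP-D3(BJ)/6-31G(d)//B3LYP-D3(BJ)/def2-SVP lowers the barrier, counted from the reactant at its lowest located minimum, by 1.4 kcal/mol.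

Now the next pair of names. In electronic energy in the gas phase, the change from B3LYP-D3(BJ)/def2-SVP to PBE0-D3(BJ)/def2-SVP//B3LYP-D3(BJ)/def2-SVP raises the barrier, counted from the reactant at its lowest located minimum, by 3.4 kcal/mol. With the other basis set of that pair, in electronic energy in the gas phase, the change from B3LYP-D3(BJ)/def2-SVP to PBE0-D3(BJ)/def2-TZVP//B3LYP-D3(BJ)/def2-SVP raises the barrier, counted from the reactant at its lowest located minimum, by 1.3 kcal/mol.

One level is left. In electronic energy in the gas phase, the change from B3LYP-D3(BJ)/def2-SVP to ωB97X-D/def2-TZVP//B3LYP-D3(BJ)/def2-SVP raises the barrier, counted from the reactant at its lowest located minimum, by 5.5 kcal/mol.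

Now the barriers themselves: on the geometries optimised at B3LYP-D3(BJ)/def2-SVP, the saddle point's and those of the minima on both sides, the barrier in electronic energy above the reactant at its lowest located minimum in the gas phase comes to 22.6 kcal/mol at B3LYP-D3(BJ)/def2-SVP, 23.1 kcal/mol at B3LYP/6-31G(d), 21.1 kcal/mol at B3LYP-D3(BJ)/6-31G(d), 25.9 kcal/mol at PBE0-D3(BJ)/def2-SVP, 23.9 kcal/mol at PBE0-D3(BJ)/def2-TZVP and 28.1 kcal/mol at ωB97X-D/def2-TZVP.

What does the step release or cost between reactant and product? At the geometry's own level I find a reaction energy in electronic energy between the separate, relaxed molecules of the two sides at B3LYP-D3(BJ)/def2-SVP in the gas phase that comes to -25.0 kcal/mol. The single point that comes next in my order has a reaction energy in electronic energy between the separate, relaxed molecules of the two sides at B3LYP/6-31G(d)//B3LYP-D3(BJ)/def2-SVP in the gas phase that comes to -26.5 kcal/mol. Then comes a reaction energy in electronic energy between the separate, relaxed molecules of the two sides at B3LYP-D3(BJ)/6-31G(d)//B3LYP-D3(BJ)/def2-SVP in the gas phase that comes to -25.6 kcal/mol. The next pair of names opens with a reaction energy in electronic energy between the separate, relaxed molecules of the two sides at PBE0-D3(BJ)/def2-SVP//B3LYP-D3(BJ)/def2-SVP in the gas phase that comes to -26.3 kcal/mol. Its partner has a reaction energy in electronic energy between the separate, relaxed molecules of the two sides at PBE0-D3(BJ)/def2-TZVP//B3LYP-D3(BJ)/def2-SVP in the gas phase that comes to -25.7 kcal/mol. The remaining level has a reaction energy in electronic energy between the separate, relaxed molecules of the two sides at ωB97X-D/def2-TZVP//B3LYP-D3(BJ)/def2-SVP in the gas phase that comes to -25.4 kcal/mol.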